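Put yourself in the forecaster's seat. What can you see? You have the structures and the list of bonds that change, and you have not one number from the calculation. The reactant is `[CH:3]1=[CH:6][C@@H:9](c2ccoc2)[N:8]=[N:2][CH2:5]1`, a six-membered ring that holds an azo unit. On the other side stand the diene `C=C/C=C\c1ccoc1` and dinitrogen, `N#N`.

Now read the labels. C9 carries the furan ring and is joined to N8 and to C6. C5 is a methylene end, joined to N2 and to C3. N2 and N8 share one double bond of the ring, and C6 and C3 share the other. Which bonds change? Two bonds break, C9-N8 and C5-N2. N2-N8 ends as the triple bond of dinitrogen. C9-C6 and C3-C5 each rise to a double bond, and C6-C3 drops to a single bond. Notice that the two ends of the ring differ: one carries the furan ring, the other carries two hydrogens.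

What would you make of that difference? The forecaster reasoned that the furanyl group should spread out the radical character building at C9 as its bond to nitrogen stretches. It expected C9-N8 to stretch further than C5-N2 at the saddle point. The forecaster guessed a figure for each of these two lengths, with the bond to the methylene end the shorter of the pair.

How far along the path would the saddle point lie? The forecaster judged that the product side should gain from the new triple bond and from a diene conjugated into the furan ring. It reasoned that so strongly exothermic a step should place the saddle point before the midpoint in energy. It argued as well that the carbon-nitrogen bonds would need a moderate stretch before dinitrogen could leave. The forecaster concluded that the transition state would be central. It guessed a value for the barrier as well.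

Turn now to the calculation, and begin with the energy. Barriers are counted from the reactant at its lowest located minimum; unless something else is named they are given in enthalpy, in the gas phase, at ωB97M-V/def2-TZVP//B3LYP-D3(BJ)/def2-SVP. How high is the climb? The computed path has a barrier of 11.2 kcal/mol in enthalpy above the reactant at its lowest located minimum at ωB97M-V/def2-TZVP//B3LYP-D3(BJ)/def2-SVP in the gas phase. The blind forecast of 27.0 kcal/mol for the barrier in enthalpy above the reactant at its lowest located minimum at ωB97M-V/def2-TZVP//B3LYP-D3(BJ)/def2-SVP in the gas phase lies 15.8 kcal/mol over the calculated value. The step as a whole comes with a reaction energy of -41.7 kcal/mol in enthalpy between the separate, relaxed molecules of the two sides at ωB97M-V/def2-TZVP//B3LYP-D3(BJ)/def2-SVP in the gas phase. Does anything sit between the two ends of the path? The path runs in one stage.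

Next, the carbon-nitrogen bonds. Take the bond at the furan ring. The optimised path sets out with C9-N8 at 1.53 Å at the reactant end of the path and arrives at C9-N8 at 1.94 Å at the transition state. The forecast of 2.35 Å for C9-N8 is 0.41 Å longer than the calculated value. What about the bond at the methylene end? Here the path opens with C5-N2 at 1.50 Å at the reactant end of the path and arrives at C5-N2 at 1.72 Å at the transition state. The forecast of 2.10 Å for C5-N2 is 0.38 Å longer than the calculated value.

Lengths are one gauge of the saddle point, and bond orders are another. The charges are IAO charges and the bond orders are of Wiberg's kind, in the IAO basis, at B3LYP-D3(BJ)/def2-SVP. The breaking pair shows a bond order of 0.52 for C9-N8 at the transition state and a bond order of 0.67 for C5-N2. Among the ring carbons the calculation has a bond order of 1.25 for C9-C6, a bond order of 1.22 for C3-C5 and a bond order of 1.62 for C6-C3. Between the two nitrogens stands a bond order of 2.34 for N2-N8. How far have the breaking bonds come? C9-N8 stands at 43% of its change in bond order, and C5-N2 stands at 30% of its change in bond order. On average the two breaking bonds stand at 37% of their change in bond order. As to where the saddle point lies on the path, the blind forecast that the transition state would be central does not hold: the saddle point is early.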